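Start with the ring in `C[C@H:4]1[C:3](=[O:5])[CH2:2][CH:8]=[C:1]1c1ccccc1F`. It has five atoms: C4, C3, C2, C8 and C1. C3 is the carbonyl carbon, double-bonded to O5, and it has two ring neighbours. On one side is C4, a stereocentre carrying a methyl group and one hydrogen. On the other side is C2, a plain methylene. C8 carries one hydrogen and is double-bonded to C1, and C1 carries the fluorophenyl group, with the fluorine ortho to the point of attachment. C1 is bonded directly to C4, so the methyl and the fluorophenyl sit on neighbouring ring atoms.

The starting structures are the two mirror-image forms at C4, `C[C@H]1C(=O)CC=C1c1ccccc1F` and `C[C@@H]1C(=O)CC=C1c1ccccc1F`. Either enantiomer can take either of the paths that follow. The change for the first is `C[C@H:4]1[C:3](=[O:5])[CH2:2][CH:8]=[C:1]1c1ccccc1F>>C/[CH:4]=[C:1](\c1ccccc1F)[CH:8]=[CH2:2].[C-:3]#[O+:5]`. C4-C3 breaks and C2-C3 breaks, so C3 leaves with O5 as carbon monoxide. C4-C1 rises to a double bond, C8-C2 rises to a double bond, C3-O5 rises to a triple bond, and C1-C8 drops to a single bond. What remains is an open chain running C4, C1, C8, C2, with the methyl on C4, the fluorophenyl on C1 and a methylene end at C2.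

Written out, the second path is `C[C@@H:4]1[C:3](=[O:5])[CH2:2][CH:8]=[C:1]1c1ccccc1F>>C/[CH:4]=[C:1](/c1ccccc1F)[CH:8]=[CH2:2].[C-:3]#[O+:5]`. Its list of changing bonds is the same, so the fork lies in the name of the alkene alone. On the Z-alkene path, giving `[CH2:2]=[CH:8]/[C:1](=[CH:4]/C)c1ccccc1F`, the methyl on C4 and the fluorophenyl on C1 stand on the same side of the new double bond. On the E-alkene path, giving `[CH2:2]=[CH:8]/[C:1](=[CH:4]\C)c1ccccc1F`, the methyl stands on the side of C8, opposite the fluorophenyl.

The forecaster pictured C4 flattening and its methyl swinging to one side or the other of the new double bond. The forecaster reasoned that the fluorophenyl on C1 would be the large neighbour for that methyl. On the Z-alkene path the methyl would press on the ortho position and the fluorine of the ring. That contact should push the aryl out of conjugation with the new double bond. The forecaster expected that this cost would already be felt at the transition state. On the E-alkene path the methyl would face only C8, with its hydrogen and vinyl group, and the aryl could stay roughly coplanar with the diene. The leaving carbon monoxide was thought to be too slim to make up for this. The forecaster expected that the E-alkene path would have the lower barrier, and it guessed a figure for the gap.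

Energies are given in electronic energy at ωB97M-V/def2-TZVP//B3LYP-D3(BJ)/def2-SVP in the gas phase, unless something else is named, and a barrier is counted from the reactant at its lowest located minimum. The blind forecast that the E-alkene path would have the lower barrier does not hold: the barrier in electronic energy above the reactant at its lowest located minimum at ωB97M-V/def2-TZVP//B3LYP-D3(BJ)/def2-SVP in the gas phase on the E-alkene path, 59.8 kcal/mol, is higher than that on the Z-alkene path, 55.1 kcal/mol. On the size of the gap, the blind forecast of 2.0 kcal/mol for the gap by which the E-alkene path would lie below the other, both barriers taken in electronic energy above the reactant at its lowest located minimum at ωB97M-V/def2-TZVP//B3LYP-D3(BJ)/def2-SVP in the gas phase, came out 6.7 kcal/mol too large.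

The Z-alkene path is favoured over the E-alkene path, of the paths computed. In the calculation, the barrier in electronic energy above the reactant at its lowest located minimum at ωB97M-V/def2-TZVP//B3LYP-D3(BJ)/def2-SVP in the gas phase of the E-alkene path lies 4.7 kcal/mol above that of the Z-alkene path.

What do the two saddle points look like, set side by side? By bond order is meant the Wiberg bond order in the IAO basis, by charge the IAO charge, at B3LYP-D3(BJ)/def2-SVP. Comparing the paths there, the two paths are about the same in the mean share of their change in bond order that the two breaking bonds have made, the charge on C4, the charge on C2 and the charge on C3, all at the transition state. One number does separate them: the synchronicity at the E-alkene transition state, 0.90, is smaller than that at the Z-alkene transition state, 0.98.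

Now the product side of the step, with the diene and carbon monoxide apart: the reaction energy in electronic energy between the separate, relaxed molecules of the two sides at ωB97M-V/def2-TZVP//B3LYP-D3(BJ)/def2-SVP in the gas phase on the Z-alkene path, 25.1 kcal/mol, is lower than that on the E-alkene path, 27.3 kcal/mol.

Worth a note for later: the barrier in electronic energy above the reactant at its lowest located minimum at B3LYP-D3(BJ)/def2-SVP in the gas phase on the Z-alkene path, 52.9 kcal/mol, is lower than that on the E-alkene path, 57.3 kcal/mol.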